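Faced with `Brc1ccc[n:7][c:4]1[N:2]=[N+:5]=[N-:1]>>Brc1ccc[n:7]2[n:1][n:5][n:2][c:4]12`, the forecaster thought of a ring nitrogen swinging its lone pair toward the far end of an azide. As drawn, from left to right, this step is an azide-tetrazole ring closure.

Take the drawing from the left. The ring is a pyridine with N7 as its nitrogen. C4 stands next to N7 and carries the azide, with N2 bonded to C4, N5 in the middle and N1 at the free end. On the other side of C4 stands the carbon that bears the bromine. To the right of the arrow, the product carries a five-membered ring fused to the pyridine ring. The one new bond, N7-N1, closes it. How high is the climb, and what does the transition state look like?

The forecaster pictured a single smooth closure with no bond breaking, the azide bending as the two nitrogens approached. It reasoned that the bromine would drain electron density from the pyridine and that N7 would become a weaker nucleophile. That effect should raise the barrier somewhat. The forecaster also expected some help from the azide itself: conjugation with the ring should keep it flat, and the closing conformer should cost little. It also reasoned that the gain of the new ring would be offset in part by the loss of the azide. From these points the forecaster inferred a figure for the barrier. The forecaster judged that the new bond would be partway formed at the transition state, and it concluded that this transition state would be central. It inferred a figure for N7-N1 from the gap between the two nitrogens in the closing conformer and the normal length of such a bond in the product.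

Now for the calculation, which locates a transition state with a single imaginary frequency of 286i cm-1. Between reactant and product, the path runs in one stage.

Next comes the cost. Barriers are counted from the reactant at its lowest located minimum; unless something else is named they are given in enthalpy, in the gas phase, at ωB97M-V/def2-TZVP//B3LYP-D3(BJ)/def2-SVP. The calculation places this closure at a barrier of 19.2 kcal/mol in enthalpy above the reactant at its lowest located minimum at ωB97M-V/def2-TZVP//B3LYP-D3(BJ)/def2-SVP in the gas phase. The blind forecast of 22.0 kcal/mol for the barrier in enthalpy above the reactant at its lowest located minimum at ωB97M-V/def2-TZVP//B3LYP-D3(BJ)/def2-SVP in the gas phase lies 2.8 kcal/mol over the calculated value. For the whole step, the computed balance is a reaction energy in enthalpy between the separate, relaxed molecules of the two sides at ωB97M-V/def2-TZVP//B3LYP-D3(BJ)/def2-SVP in the gas phase that comes to -3.4 kcal/mol.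

Then there is the new bond itself. The finished ring shows N7-N1 measuring 1.35 Å at the product end of the path. The optimised transition state has N7-N1 measuring 1.97 Å at the transition state. The forecast of 2.00 Å for N7-N1 is 0.03 Å longer than the calculated value and counts as a hit.

That leaves the electrons. Here by bond order is meant the Wiberg bond order in the IAO basis, by charge the IAO charge, at B3LYP-D3(BJ)/def2-SVP. The ring nitrogen carries -0.30 e on N7 at the reactant end of the path and then -0.17 e on N7 at the transition state. The azide end shows -0.12 e on N1 at the reactant end of the path and then -0.07 e on N1 at the transition state. Across the three bonds involved, the computed structure has a bond order of 0.45 for N7-N1, a bond order of 1.19 for C4-N2 and a bond order of 2.09 for N5-N1. N7-N1 stands at 37% of its change in bond order. The blind forecast that the transition state would be central does not hold: this is an early transition state.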